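Look at which groups sit on the reacting atoms in this reaction: `CC(=O)[C:3]#[N+:5][N-:6]C.C1C[C:7](=[O:1])C1>>CC(=O)[C:3]1=[N:5][N:6](C)[C:7]2(CCC2)[O:1]1`. The step drawn here, read from left to right, is a 1,3-dipolar cycloaddition of a nitrile imine to a carbonyl group.

What do you see in the left-hand molecule? You see a chain of three atoms: C3, N5 and N6. C3 carries an acetyl group, and a triple bond joins it to N5. N5 bears a formal positive charge, N6 bears a formal negative charge, and N6 carries a methyl group. So each end of the chain holds one substituent, and neither end holds a hydrogen.

And the right-hand molecule? It is cyclobutanone, a four-membered ring of carbon atoms with one ketone group. C7 is the carbonyl carbon and O1 is its oxygen. The other three ring atoms are methylene groups, and two of them sit directly on C7.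

Which bonds change? Two bonds form. The new bond C3-O1 joins the carbon end of the chain to the carbonyl oxygen, and the new bond N6-C7 joins the nitrogen end to the carbonyl carbon. C3-N5 drops to a double bond. O1-C7 drops to a single bond. N6-N5 is drawn as a single bond on both sides of the arrow. At the saddle point the reacting atoms C3, N5, N6, C7 and O1 form a ring of five atoms.

What is new in the product, `CC(=O)[C:3]1=[N:5][N:6](C)[C:7]2(CCC2)[O:1]1`? It holds a new five-membered ring, and C7 is shared between this ring and the four-membered ring. C3 now bears O1 beside its acetyl group, N6 bears C7 beside its methyl group, and the formal charges on N5 and N6 are gone.

In this class two molecules meet at the saddle point; level, geometries and harmonic frequencies: B3LYP-D3(BJ)/def2-SVP; ideal gases, 298.15 K, 1 atm each; barriers count from the separated molecules.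

A Gibbs free energy of activation adds to the electronic barrier the changes in zero-point energy, thermal enthalpy and, times minus the temperature, entropy.

This reaction's barrier: 2.8 kcal/mol in electronic energy, 17.5 kcal/mol in free energy; the correction is +14.7 kcal/mol.

The entropy term alone comes to +14.1 kcal/mol: at the saddle point two molecules move as one unit, and free motion has turned into vibration.

Four in five of 39 counted reactions of the class show a correction from +12.8 kcal/mol to +14.8 kcal/mol, median +13.7 kcal/mol; here it lies inside that range.

For a further reaction of the class: its electronic barrier plus 13.7 kcal/mol, margin 1.1 kcal/mol: enough in at least four of five counted reactions.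

This reaction's own sum, 16.5 kcal/mol, misses the computed 17.5 kcal/mol by 1.0 kcal/mol: inside the margin.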